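A: Start with the drawing. In `c1cc[c:7]([O:9]/[CH:2]=[N:6]/c2cccnc2)cc1>>c1cc[c:7]([N:6](c2cccnc2)[CH:2]=[O:9])cc1` a phenyl ring sits on O9 through C7, and C2 carries one hydrogen between O9 and N6. N6 bears the 3-pyridyl group, whose ring nitrogen is separated by one carbon from the carbon bonded to N6.

B: And the partner?

A: `Fc1ccccc1/[N:6]=[CH:2]/[O:9][c:7]1ccccc1>>Fc1ccccc1[N:6]([CH:2]=[O:9])[c:7]1ccccc1` differs in one place: the group on N6 is 2-fluorophenyl, with the fluorine on the ring carbon next to the one bonded to N6.

B: Which bonds have to change?

A: C7-N6 forms and C7-O9 breaks, while O9-C2 rises to a double bond and C2-N6 drops to a single bond. The phenyl ring passes from O9 to N6. The varied group therefore stands directly on an atom that gains a bond.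

B: What would one expect from that?

A: The forecaster reasoned that the barrier would depend on how readily N6 could attack C7. It expected the ring nitrogen of the 3-pyridyl group to hold the lone pair on N6 more tightly. It judged that the fluorine would pull less effectively and that N6 would stay the better nucleophile. It expected the 2-fluorophenyl member to have the lower barrier, and it guessed a size for the gap. Barriers are counted from the reactant at its lowest located minimum; unless something else is named they are given in electronic energy, in the gas phase, at ωB97M-V/def2-TZVP//B3LYP-D3(BJ)/def2-SVP. The blind forecast that the 2-fluorophenyl member would have the lower barrier holds: the barrier in electronic energy above the reactant at its lowest located minimum at ωB97M-V/def2-TZVP//B3LYP-D3(BJ)/def2-SVP in the gas phase for the 2-fluorophenyl member, 44.5 kcal/mol, is lower than that for the 3-pyridyl member, 45.6 kcal/mol. As for the margin, the blind forecast of 2.0 kcal/mol for the gap by which the 2-fluorophenyl member would lie below the other, both barriers taken in electronic energy above the reactant at its lowest located minimum at ωB97M-V/def2-TZVP//B3LYP-D3(BJ)/def2-SVP in the gas phase, came out 0.9 kcal/mol too large, which counts as a hit.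

B: Give me the two barriers as a plain difference.

A: In the calculation, the barrier in electronic energy above the reactant at its lowest located minimum at ωB97M-V/def2-TZVP//B3LYP-D3(BJ)/def2-SVP in the gas phase of the 3-pyridyl member lies 1.1 kcal/mol above that of the 2-fluorophenyl member.

B: Now the transition states. What of C7-N6, the bond at the atom that carries the varied group, and then C7-O9?

A: By bond order is meant the Wiberg bond order in the IAO basis, at B3LYP-D3(BJ)/def2-SVP. The two members are about the same in the C7-N6 distance, the C7-O9 distance, the mean share of their change in bond order that the two forming and breaking bonds have made and the synchronicity, all at the transition state.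

B: How do those two bonds stand within each member?

A: C7-O9 and C7-N6 are about equally far along at the transition state of the 3-pyridyl member, and at the transition state of the 2-fluorophenyl member, C7-O9 and C7-N6 are about equally far along. Along the path, the transition state is central in both members.

B: Where does the step end?

A: The reaction energy in electronic energy between the separate, relaxed molecules of the two sides at ωB97M-V/def2-TZVP//B3LYP-D3(BJ)/def2-SVP in the gas phase for the 2-fluorophenyl member, -16.6 kcal/mol, and that for the 3-pyridyl member, -17.5 kcal/mol, are about the same.

B: And the barriers once more, with the method used for the geometries?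

A: The barrier in electronic energy above the reactant at its lowest located minimum at B3LYP-D3(BJ)/def2-SVP in the gas phase for the 2-fluorophenyl member, 43.1 kcal/mol, is lower than that for the 3-pyridyl member, 45.0 kcal/mol.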